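Which bonds have to be made and broken between the labelled atoms can be read from the drawn reaction `C[CH:2]=[C:9]=O.O=[C:6]=[CH:1]Br>>C[C@@H:2]1[C:9](=O)[C@@H:1](Br)[C:6]1=O`. As drawn, from left to right, this step is a [2+2] cycloaddition of two ketenes to a cyclobutane-1,3-dione. Two bonds form, C2-C6 and C9-C1, and each joins one ketene to the other. Nothing leaves: every atom of the two reactants stands in the product. Two further bonds stay between the same atoms and change their order: C2-C9 drops to a single bond, and C1-C6 drops to a single bond.

One reactant, `C[CH:2]=[C:9]=O`, is a ketene that carries a methyl group. Its chain of cumulated double bonds runs from C2 through C9 to oxygen. C2 bears the methyl group and one hydrogen, and C9 bears the oxygen as its sole substituent. The other reactant, `O=[C:6]=[CH:1]Br`, is a ketene that carries a bromine atom. Its chain runs from C1 through C6 to oxygen. C1 bears the bromine and one hydrogen, and C6 bears the oxygen as its sole substituent.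

Each ketene therefore has one substituted carbon and one carbonyl carbon, and the drawn pairing is crosswise. The substituted carbon C2 bonds to the carbonyl carbon C6, and the carbonyl carbon C9 bonds to the substituted carbon C1. In the product, `C[C@H:2]1[C:6](=O)[C@H:1](Br)[C:9]1=O`, a new four-membered ring of the atoms C2, C9, C1 and C6 is present. The two carbonyl carbons C9 and C6 are separated by C1 on one side and by C2 on the other, and each keeps its double bond to oxygen. C2 now bears the methyl group, one hydrogen and two ring carbons. C1 now bears the bromine, one hydrogen and two ring carbons. Both are drawn as stereocentres with a defined configuration.

Both barriers count from the separated molecules, at B3LYP-D3(BJ)/def2-SVP, with geometries and harmonic frequencies of that level, as ideal gases at 298.15 K and 1 atm each; in this class two molecules meet at the saddle point. The Gibbs free energy of activation is the electronic barrier plus the changes in zero-point energy and thermal enthalpy, plus the entropy term, which is minus the temperature times the change in entropy. A correction of +14.2 kcal/mol leads from 9.0 kcal/mol in electronic energy to 23.2 kcal/mol in free energy. The entropy term alone comes to +13.3 kcal/mol: at the saddle point two molecules move as one unit, and free motion has turned into vibration. Over 99 counted reactions of the class: a median of +13.8 kcal/mol, +12.9 kcal/mol to +14.7 kcal/mol for four in five; here it lies inside that range. What to try on a further reaction of the class: add 13.8 kcal/mol, allow a margin of 0.9 kcal/mol; at least four cases in five stayed inside that. Here: 9.0 kcal/mol plus 13.8 kcal/mol makes 22.8 kcal/mol, against 23.2 kcal/mol computed: 0.4 kcal/mol apart, inside the margin.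

How often such an estimate holds was counted on some computed cases of the class; for further cases it may hold less often.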